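`O=C[c:1]1[nH][cH:4][n:6][cH:8]1`

Student: How high is the barrier when C1 of this formyl imidazole bonds across the ring to C4, and how close did a forecast from the structures alone come?

Tutor: Begin with what the forecaster could see, and what not. It had the two drawn structures, `O=C[c:1]1[nH][cH:4][n:6][cH:8]1` and `O=C[C@:1]12N[C@H:4]1[N:6]=[CH:8]2`, the list of bonds that change, and the method to be used. It had no energy, no length and no bond order from the calculation.

The drawings themselves say a good deal. In the reactant, C1 carries the formyl group and belongs to a five-membered ring. C4 is the ring carbon that sits between the two ring nitrogens. In the product, C1-C4 forms. The ring nitrogen that bears hydrogen is bonded to both C1 and C4, so the new bond closes a three-membered ring. On the other side C1, C4, N6 and C8 make up a four-membered ring that shares the new bond. C8-N6 rises to a double bond, while C1-C8 and N6-C4 drop to single bonds.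

From this the forecaster reasoned that the step should cost a great deal of energy. It expected to pay for dismantling the cyclic pi system and for building two small fused rings. The forecaster thought that the formyl group would give up its conjugation with the ring, and that this would add to the cost. It also expected no help from the ring nitrogens and no favourable orbital route. For a step so costly, the forecaster argued that the transition state should look like the product. On the same reasoning, the forecaster expected the gap between C1 and C4 to have closed a good way toward a single bond by then.

Now to what the calculation finds. One convention comes before any energy: the level is ωB97M-V/def2-TZVP//B3LYP-D3(BJ)/def2-SVP in the gas phase and the energies are given in electronic energy, unless something else is named; a barrier is counted from the minimum at the reactant end of the path. A second convention covers the electronic detail: the bond orders are of Wiberg's kind, in the IAO basis and the charges are IAO charges, at B3LYP-D3(BJ)/def2-SVP.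

As for the course of the path, the path has a single stage. At its top the calculation gives C1-C4 at 1.85 Å at the transition state, to be set beside C1-C4 at 1.51 Å at the product end of the path. In bond-order terms it gives C1-C4 with a bond order of 0.38 at the transition state, and C1-C4 has made 37% of its change in bond order. Around the ring it finds C1-C8 with a bond order of 1.14, C8-N6 with a bond order of 1.65 and N6-C4 with a bond order of 1.07. The charges on the two carbons that join can be followed too. The calculation puts -0.03 e on C1 at the reactant end of the path and 0.07 e on C4. At the top of the path it puts -0.10 e on C1 at the transition state and 0.30 e on C4.

Then your question about the height. The calculation gives a barrier of 95.1 kcal/mol in electronic energy above the minimum at the reactant end of the path at ωB97M-V/def2-TZVP//B3LYP-D3(BJ)/def2-SVP in the gas phase. For the whole step it gives a reaction energy of 81.0 kcal/mol in electronic energy between the minima at the two ends of the path at ωB97M-V/def2-TZVP//B3LYP-D3(BJ)/def2-SVP in the gas phase.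

That leaves the guesses, taken one at a time. On the height: the blind forecast of 80.0 kcal/mol for the barrier in electronic energy above the minimum at the reactant end of the path at ωB97M-V/def2-TZVP//B3LYP-D3(BJ)/def2-SVP in the gas phase came out 15.1 kcal/mol too low. On where the transition state lies along the path: the blind forecast that the transition state would be late does not hold: the transition state is early. On the new bond: the blind forecast of 1.90 Å for C1-C4 at the transition state came out 0.05 Å too long, which counts as a hit.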